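The forecaster could see the two drawn structures, the list of bonds that change, and the method to be used. It could not see a single energy, length or bond order. The reaction is `C[N:7]([CH:5]=[O:1])[C:4](N)([OH:8])[CH3:3]>>C[N:7]([CH:5]([OH:1])[CH3:3])[C:4](N)=[O:8]`.

What must happen can be read off the drawing. The methyl carbon C3 sits on C4, which also carries an amino group and the hydroxyl oxygen O8 with its hydrogen H8. N7 joins C4 to the formyl carbon C5, whose oxygen is O1. In the product the methyl group stands on C5 and the hydrogen on O1. C3-C4 breaks and C5-C3 forms. O8-H8 breaks and O1-H8 forms. C4-O8 rises to a double bond, and C5-O1 drops to a single bond. The reacting atoms C3, C4, O8, H8, O1 and C5 form a ring of six atoms at the transition state.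

How high would the climb be? The forecaster reasoned that a saturated carbon is a poor migrating group, since it would have to bridge two carbons at once in a poorly bonded arrangement. It thought that the formation of the new carbonyl group at C4 between two nitrogens would give a real driving force. The forecaster argued that the transition state could borrow only a small share of this gain. The forecaster judged that the bridging N7 and the amino group on C4 would help, but it expected that help to fall short of the cost of the bridging methyl group. A barrier above ordinary pericyclic values was therefore expected.

Where on the way would the saddle point lie? The forecaster pictured the hydrogen transfer and the methyl migration as about equally advanced, and it concluded that the transition state would be central. The two bonds to the bridging methyl carbon were expected to be stretched alike, with C5-C3 expected to be the slightly longer one.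

Now the calculated geometry, starting with the bond that is made. The optimised saddle point has a C5-C3 distance of 2.28 Å at the transition state, against a C5-C3 distance of 1.53 Å at the product end of the path. On this length, the blind forecast of 2.20 Å for C5-C3 at the transition state is 0.08 Å shorter than the calculated value and counts as a hit.

The bond that is given up comes next. It starts from a C3-C4 distance of 1.53 Å at the reactant end of the path and stands at a C3-C4 distance of 2.30 Å at the transition state. The forecast of 2.10 Å for C3-C4 is 0.20 Å shorter than the calculated value.

What does the hydrogen do meanwhile? The saddle point shows an O8-H8 distance of 1.01 Å and an O1-H8 distance of 1.66 Å.

How far has each bond come? For what follows, the bond orders are of Wiberg's kind, in the IAO basis and the charges are IAO charges, at B3LYP-D3(BJ)/def2-SVP. Among the carbon-carbon bonds, C3-C4 has covered 70% of the way to its product bond order at the transition state, and C5-C3 has covered 31% of the way to its product bond order. For the hydrogen, O8-H8 has covered 10% of the way to its product bond order, and O1-H8 has covered 8% of the way to its product bond order. The methyl migration is thus further along than the hydrogen transfer, whereas the forecaster had pictured the two as about equally advanced. Over the whole set, the four forming and breaking bonds have made 30% of their change in bond order on average. As to the place of the saddle point on the way, the blind forecast that the transition state would be central does not hold: this is an early transition state.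

The methyl carbon itself can be followed by its charge. The calculation has C3 with a charge of -0.41 e at the reactant end of the path and C3 with a charge of -0.66 e at the transition state.

What remains is the energy. Here energies are given in electronic energy at M06-2X/def2-TZVP//B3LYP-D3(BJ)/def2-SVP in the gas phase, unless something else is named, and a barrier is counted from the minimum at the reactant end of the path. Between the two ends the calculation finds a reaction energy in electronic energy between the minima at the two ends of the path at M06-2X/def2-TZVP//B3LYP-D3(BJ)/def2-SVP in the gas phase that comes to -7.6 kcal/mol. Two other treatments of the climb come out as a 73.9 kcal/mol barrier in electronic energy above the minimum at the reactant end of the path at B3LYP-D3(BJ)/def2-SVP in the gas phase and a 76.4 kcal/mol barrier in electronic energy above the minimum at the reactant end of the path at ωB97M-V/def2-TZVP//B3LYP-D3(BJ)/def2-SVP in the gas phase. The value to be judged is a 77.1 kcal/mol barrier in electronic energy above the minimum at the reactant end of the path at M06-2X/def2-TZVP//B3LYP-D3(BJ)/def2-SVP in the gas phase. Against it, the blind forecast of 66.0 kcal/mol for the barrier in electronic energy above the minimum at the reactant end of the path at M06-2X/def2-TZVP//B3LYP-D3(BJ)/def2-SVP in the gas phase lies 11.1 kcal/mol under the calculated value.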